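`O=[N+]([O-])/[CH:9]=[CH:6]/C1CC1.C1CC1[C:2](=[O:7])[O:5][OH:8]`

Let me read the drawing first. C9 carries a nitro group. C6 carries a cyclopropyl ring. A double bond joins C9 and C6. In the other molecule a cyclopropyl ring sits on the carbonyl carbon C2. C2 holds O7 and O5, and a chain runs on from O5 through O8 to H8.

Here is the step as drawn: `O=[N+]([O-])/[CH:9]=[CH:6]/C1CC1.C1CC1[C:2](=[O:7])[O:5][OH:8]>>O=[N+]([O-])[C@@H:9]1[C@@H:6](C2CC2)[O:8]1.C1CC1[C:2]([OH:7])=[O:5]`.

As drawn, from left to right, this step is an epoxidation of an alkene by a peracid (the Prilezhaev reaction).

I go through the bonds. C9-O8 forms. C6-O8 forms. O8-O5 breaks. O8-H8 breaks, and H8-O7 forms. C9-C6 drops to a single bond. C2-O7 drops to a single bond, and O5-C2 rises to a double bond.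

Now, how hard should this be? The forecaster reasoned that a peracid would act as an electrophilic oxygen donor. It reasoned that the nitro group on C9 would pull density out of the alkene and raise the barrier. It expected the cyclopropyl ring on C6 to give some density back. The forecaster judged the alkene to be deactivated on balance, and it expected a barrier above that of an ordinary alkene. The forecaster reasoned that the step would trade the weak oxygen-oxygen bond and the pi bond for two strong carbon-oxygen bonds. It expected the nitro group and the lost conjugation of the cyclopropyl ring to trim that drive a little.

Now I need a number. Unless something else is named, an energy here is an electronic energy at ωB97M-V/def2-TZVP on geometries from B3LYP-D3(BJ)/def2-SVP in the gas phase and a barrier is counted from the separated molecules.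

How high is the saddle point? The calculation gives a 28.3 kcal/mol barrier in electronic energy above the separated molecules at ωB97M-V/def2-TZVP//B3LYP-D3(BJ)/def2-SVP in the gas phase. The blind forecast of 21.0 kcal/mol for the barrier in electronic energy above the separated molecules at ωB97M-V/def2-TZVP//B3LYP-D3(BJ)/def2-SVP in the gas phase was 7.3 kcal/mol too low.

Next I move the zero. The two partners can sit together as a complex at the reactant end of the path. From that minimum I get a 33.2 kcal/mol barrier in electronic energy above the complex of the two partners at ωB97M-V/def2-TZVP//B3LYP-D3(BJ)/def2-SVP in the gas phase.

I check the gap between the two zeros on the geometries' own level. Counted from the complex of the two partners the barrier in electronic energy at B3LYP-D3(BJ)/def2-SVP in the gas phase is 7.2 kcal/mol higher than counted from the separated molecules. One caution: in a basis of this size each partner borrows the other's basis functions once the two are close, which lowers the complex and the transition state by a few kcal/mol against the separated molecules (basis-set superposition).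

Now I hold the geometries and swap the method. With the saddle point and the minima on both sides kept as optimised at B3LYP-D3(BJ)/def2-SVP, the barrier in electronic energy above the separated molecules in the gas phase comes to 16.4 kcal/mol at B3LYP-D3(BJ)/def2-SVP, 20.8 kcal/mol at B3LYP/6-31G(d), 22.1 kcal/mol at PBE0-D3(BJ)/def2-TZVP, 25.9 kcal/mol at ωB97X-D/6-311+G(d,p) and 28.3 kcal/mol at ωB97M-V/def2-TZVP.

I take the shifts one at a time. To start, set against B3LYP-D3(BJ)/def2-SVP, B3LYP/6-31G(d)//B3LYP-D3(BJ)/def2-SVP raises the barrier, counted from the separated molecules, by 4.4 kcal/mol; both barriers are in electronic energy in the gas phase. Next, set against B3LYP-D3(BJ)/def2-SVP, PBE0-D3(BJ)/def2-TZVP//B3LYP-D3(BJ)/def2-SVP raises the barrier, counted from the separated molecules, by 5.7 kcal/mol; both barriers are in electronic energy in the gas phase. Third, set against B3LYP-D3(BJ)/def2-SVP, ωB97X-D/6-311+G(d,p)//B3LYP-D3(BJ)/def2-SVP raises the barrier, counted from the separated molecules, by 9.5 kcal/mol; both barriers are in electronic energy in the gas phase.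

Four continuum settings remain, and I take them in turn. First, the barrier, counted from the separated molecules, falls by 1.4 kcal/mol on the way from the gas phase into a conductor-like polarizable continuum model of acetonitrile, at B3LYP-D3(BJ)/def2-SVP, in electronic energy. Second, the barrier, counted from the separated molecules, moves by 0.7 kcal/mol on the way from the gas phase into the SMD (solvation model based on density) continuum model of acetonitrile, at B3LYP-D3(BJ)/def2-SVP, in electronic energy: the two values count as about the same. Third, the barrier, counted from the separated molecules, moves by 0.6 kcal/mol on the way from the gas phase into a conductor-like polarizable continuum model of toluene, at B3LYP-D3(BJ)/def2-SVP, in electronic energy: the two values count as about the same. Fourth, the barrier, counted from the separated molecules, moves by 0.6 kcal/mol on the way from the gas phase into the SMD (solvation model based on density) continuum model of toluene, at B3LYP-D3(BJ)/def2-SVP, in electronic energy: the two values count as about the same.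

Where does the step lead? I get a reaction energy that comes to -47.8 kcal/mol in electronic energy between the separate, relaxed molecules of the two sides at ωB97M-V/def2-TZVP//B3LYP-D3(BJ)/def2-SVP in the gas phase. The blind forecast of -48.0 kcal/mol for the reaction energy in electronic energy between the separate, relaxed molecules of the two sides at ωB97M-V/def2-TZVP//B3LYP-D3(BJ)/def2-SVP in the gas phase was 0.2 kcal/mol too low, which counts as a hit. The computed path has a reaction energy that comes to -48.5 kcal/mol in electronic energy between the minima at the two ends of the path at ωB97M-V/def2-TZVP//B3LYP-D3(BJ)/def2-SVP in the gas phase. The same path also has a reaction energy that comes to -47.4 kcal/mol in electronic energy between the minima at the two ends of the path at B3LYP-D3(BJ)/def2-SVP in the gas phase.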